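`[c:3]1(nc2[c:10]([n:9]1-[c:8]1[cH:5]cc(F)c[c:1]1[F:4])[C@H:7](c1ccc(Cl)c(c1)OC)CCC2)[S:2]Cc1c(F)cccc1Cl`

We start with a five-membered imidazole ring that shares C10 and its neighbouring carbon with a six-membered carbon ring, while a benzene ring hangs from the imidazole through N9: `[c:3]1(nc2[c:10]([n:9]1-[c:8]1[cH:5]cc(F)c[c:1]1[F:4])[C@H:7](c1ccc(Cl)c(c1)OC)CCC2)[S:2]Cc1c(F)cccc1Cl`. The ring carbon bonded to C10 holds H7 and a benzene ring bearing chlorine and methoxy groups. S2 on C3 leads through a methylene group to a benzene ring bearing chlorine and fluorine. The source of both geometries and energies is a neural network potential named OrbMol v2. Our eye goes to the fluorinated ring on N9, where a second fluorine sits across the ring from C8, and this ring turns about N9-C8 against the imidazole. The step is a rotation around the bond between two aromatic rings, through the plane. Next to the axis, C10 belongs to a fused ring, C3 bears a sulfur substituent, C5 bears a hydrogen and C1 bears a fluorine. We write our questions on the board. How far does the twist travel? Which atoms face each other on the way through? What contacts does each side meet? Do the axis bond and the angle at C8 give way? What does the passage cost? Only this passage was computed, not the one that brings C3 past C1. We now walk the path. The twist about N9-C8 passes from about 70° through 2° in the transition structure to about 80°. At the transition state C3 faces C5 and C10 faces C1. The dihedral angle C3-N9-C8-C1 is 178° in the transition state. We turn to the contacts. Where C3 passes C5, the nearest approach is S2···H5 at 2.21 Å. Where C10 passes C1, H7···F4 closes to 2.01 Å in the transition structure. Then we look at the hinge itself. In the form it leaves N9-C8 is 1.42 Å, at the saddle point 1.45 Å, in the form it reaches 1.42 Å. The angle N9-C8-C1 goes from 120° in the form it leaves to 127° at the saddle and to 121° in the form it reaches. Now we write the energies beside the path. Energies are gas-phase electronic energy, measured from the starting form. We read a barrier of 24.6 kcal/mol for this passage. A single initial conformer underlies the barrier. Counted from the start, the final form is 3.5 kcal/mol higher, and we note a barrier of 21.1 kcal/mol for the way back. The potential imitates ωB97M-V in def2-TZVPD.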